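`N#C[C@:7]12[CH:4]=[CH:5][C@H:1]([CH2:11][CH2:8]1)[C:9](C(F)(F)F)=[C:2]2[N+](=O)[O-]`

Bonds to keep track of: C7-C8 and C1-C11, in `N#C[C@:7]12[CH:4]=[CH:5][C@H:1]([CH2:11][CH2:8]1)[C:9](C(F)(F)F)=[C:2]2[N+](=O)[O-]>>N#C[c:7]1[cH:4][cH:5][cH:1][c:9](C(F)(F)F)[c:2]1[N+](=O)[O-].[CH2:11]=[CH2:8]`. As drawn, from left to right, this step is a retro-Diels-Alder loss of an alkene from a bicyclooctadiene to an arene.

On the left stands a single molecule, a bicyclic skeleton with C7 and C1 as its two bridgeheads. Three two-carbon bridges link them. One runs through C4 and C5, joined by a double bond; one runs through C2 and C9, also joined by a double bond; and one runs through C8 and C11, joined by a single bond. C7 carries the cyano group and C1 carries a hydrogen. C2, bonded to C7, carries the nitro group, and C9, bonded to C1, carries the trifluoromethyl group. C4 and C5 each carry a hydrogen, and C8 and C11 are methylene carbons.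

On the right stand two molecules. C7-C8 breaks and C1-C11 breaks, which frees the saturated bridge as ethene, and C11-C8 rises to a double bond. No pair of atoms unbonded on the left is bonded on the right. The other molecule is a trisubstituted benzene with a ring of six carbons. Its nitro group lies on the ring carbon between those with the cyano and trifluoromethyl groups, and the remaining three ring carbons each carry a hydrogen. C7-C4, C7-C2, C5-C1 and C1-C9, single bonds on the left, gain double-bond character. C4-C5 and C9-C2, double bonds on the left, become bonds of the benzene ring.

All energies are electronic energies in the gas phase; the two levels differ in how the energy is computed, not in the structures: the geometries are those of B3LYP-D3(BJ)/def2-SVP; reaction energies are differences between the separate, relaxed molecules of the two sides. From B3LYP-D3(BJ)/def2-SVP to ωB97M-V/def2-TZVP this step's reaction energy goes from 0.1 kcal/mol to 5.0 kcal/mol: the reaction energy shifts by +4.9 kcal/mol. Within the class, over 149 counted steps, the shift has its median at +3.6 kcal/mol; +2.4 kcal/mol to +5.3 kcal/mol holds eight of ten; among those counted, this step lies inside that span. With a further step of this class in hand, its reaction energy at B3LYP-D3(BJ)/def2-SVP plus 3.6 kcal/mol stands for the one at ωB97M-V/def2-TZVP, usually to within 1.7 kcal/mol (how far that span reaches from its median); the margin tells how well the one level can stand in for the other in this class, not how accurate either is. This step by the rule: 0.1 kcal/mol plus 3.6 kcal/mol comes to 3.7 kcal/mol; the value computed at ωB97M-V/def2-TZVP is 5.0 kcal/mol, 1.3 kcal/mol away, inside the margin.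

How often such an estimate holds was counted on some computed cases of the class; for further cases it may hold less often.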